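Look at the two molecules with me. In `C1CC1[C:3]#[N+:5][O-:4]` the carbon C3 carries a cyclopropyl ring on one side and is triply bonded to N5 on the other; N5 bears the formal positive charge and O4 the negative one. In `C/[CH:1]=[CH:6]/C=O` the carbon C1 holds a methyl group, and its neighbour C6 holds the aldehyde group. Now turn to the product, `C[C@@H:1]1[O:4][N:5]=[C:3](C2CC2)[C@H:6]1C=O`. Which bonds are new? C3-C6 forms and O4-C1 forms. That places the aldehyde group next to the carbon with the cyclopropyl ring, and the methyl group next to the oxygen. As drawn, the triple bond C3-N5 becomes a double bond, and C6-C1 drops to a single bond. At the saddle point the reacting atoms form a ring of five atoms, and the calculation has the aldehyde's carbonyl group s-trans to the reacting double bond C6-C1 there.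

Where do the geometries come from? The saddle point and the minima were optimised at B3LYP-D3(BJ)/def2-SVP, and the other two levels are single points on those structures. What is open, then? How high is the barrier at each of the three levels, and how far does each of the other two differ from the geometry's own level?

You need a convention before any energy appears: energies are given in electronic energy at B3LYP-D3(BJ)/def2-SVP in the gas phase, unless something else is named, and a barrier is counted from the separated molecules. Take the barriers in turn: with the saddle point and the minima on both sides kept as optimised at B3LYP-D3(BJ)/def2-SVP, the barrier in electronic energy above the separated molecules in the gas phase comes to 5.2 kcal/mol at B3LYP-D3(BJ)/def2-SVP, 8.3 kcal/mol at B3LYP-D3(BJ)/def2-TZVP and 9.1 kcal/mol at ωB97M-V/def2-TZVP.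

The reaction energies get their own paragraph. At the geometry's own level you find a reaction energy in electronic energy between the separate, relaxed molecules of the two sides at B3LYP-D3(BJ)/def2-SVP in the gas phase that comes to -38.6 kcal/mol. Next comes a reaction energy in electronic energy between the separate, relaxed molecules of the two sides at B3LYP-D3(BJ)/def2-TZVP//B3LYP-D3(BJ)/def2-SVP in the gas phase that comes to -33.1 kcal/mol. The third level yields a reaction energy in electronic energy between the separate, relaxed molecules of the two sides at ωB97M-V/def2-TZVP//B3LYP-D3(BJ)/def2-SVP in the gas phase that comes to -45.1 kcal/mol.

And the shifts of the barrier? Keep the same order of levels: in electronic energy in the gas phase, the change from B3LYP-D3(BJ)/def2-SVP to B3LYP-D3(BJ)/def2-TZVP//B3LYP-D3(BJ)/def2-SVP raises the barrier, counted from the separated molecules, by 3.1 kcal/mol. For the remaining level, in electronic energy in the gas phase, the change from B3LYP-D3(BJ)/def2-SVP to ωB97M-V/def2-TZVP//B3LYP-D3(BJ)/def2-SVP raises the barrier, counted from the separated molecules, by 3.9 kcal/mol.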